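The reactant `C/C(=[C:4]1\[CH2:5][C:6](=O)[O:9]1)C1OCCO1` is built around a four-membered lactone ring. Its ring atoms are C4, C5, C6 and O9. C6 bears the carbonyl oxygen and is joined on one side to C5, a methylene group, and on the other to the ring oxygen O9. C4 stands between C5 and O9 and carries no hydrogen; a double bond ties it to a carbon outside the ring. That exocyclic carbon bears a methyl group and a five-membered ring with two oxygen atoms, attached through the carbon that stands between those oxygens.

The step as drawn runs as follows: `C/C(C1OCCO1)=[C:4]1\[CH2:5][C:6](=O)[O:9]1>>CC(C1OCCO1)=[C:4]=[O:9].O=[C:6]=[CH2:5]`. The step drawn here, read from left to right, is a [2+2] cycloreversion of a 4-alkylidene beta-lactone to two ketenes.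

Comparing the two sides, two bonds break, C5-C4 and C6-O9. C5-C6 rises to a double bond, as does O9-C4. C4 and O9 leave with the exocyclic carbon and its groups as `CC(=[C:4]=[O:9])C1OCCO1`, and C5 and C6 leave as `[CH2:5]=[C:6]=O`; the carbonyl oxygen stays on C6. The double bond at C4 is drawn on both sides of the arrow. The methyl group and the five-membered ring are drawn unchanged on both sides. Which bonds change can be read from the drawing. Two matters stay open: the spacing of the bond changes along the path, and the height the path reaches.

What follows is electronic energy at B3LYP-D3(BJ)/def2-SVP in the gas phase wherever nothing else is named, with each barrier counted from the minimum at the reactant end of the path. The bond orders are of Wiberg's kind, in the IAO basis.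

Consider the ring bonds C5-C4 and C6-O9: at 49% of the stretch of the path in which the bonds change the electronic energy at B3LYP-D3(BJ)/def2-SVP in the gas phase is 48.6 kcal/mol above the minimum at the reactant end of the path, with C5-C4 at 1.60 Å (bond order 0.80), C6-O9 at 2.30 Å (0.23). Where does the transition state lie? The transition state comes at 56% of the stretch of the path in which the bonds change. Judged by how far the bond changes have come at the transition state, 58% on average (under 40% early, over 60% late), the transition state is central; the per cent of the stretch says where it lies on the way, which is another measure. How high does the path go there? The profile along the path gives a barrier in electronic energy above the minimum at the reactant end of the path at B3LYP-D3(BJ)/def2-SVP in the gas phase that comes to 49.5 kcal/mol. Beside it stands a barrier in electronic energy above the minimum at the reactant end of the path at ωB97M-V/def2-TZVP//B3LYP-D3(BJ)/def2-SVP in the gas phase that comes to 51.3 kcal/mol.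

Which of the two breaking bonds has come further at that saddle point? At the transition state, C6-O9 is further along than C5-C4. Do C5-C4 and C6-O9 change together, or one after the other? Along the path C5-C4 lags behind C6-O9. Bond by bond, C6-O9 is half changed at 30% of the stretch of the path in which the bonds change, and C5-C4 is half changed at 68% of that stretch. The path runs in one stage.

Returning to C5-C4 and C6-O9, at 99% of the stretch of the path in which the bonds change the electronic energy at B3LYP-D3(BJ)/def2-SVP in the gas phase is 37.2 kcal/mol above the minimum at the reactant end of the path, with C5-C4 at 2.48 Å (bond order 0.09), C6-O9 at 2.82 Å (0.02). The point at 99% of that stretch is not the path's end: its energy stands 10.6 kcal/mol above the minimum at the product end of the path. The step carries a reaction energy in electronic energy between the minima at the two ends of the path at B3LYP-D3(BJ)/def2-SVP in the gas phase that comes to 26.6 kcal/mol.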